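`C[CH:4]1C([C:9](O)=[O:6])[CH:8]1[NH2:3]`

Your task today is the bonds to be made and broken among C4, C9, O6, H3, C8 and N3, and here they stand as drawn: `C[CH:4]1C([C:9](O)=[O:6])[CH:8]1[NH2:3]>>[H]/[N:3]=[CH:8]/C1[C:9](O)([OH:6])[CH:4]1C`. In this step, as in every member of its class, a carbon-carbon bond forms, a hydrogen-oxygen bond forms, a carbon-carbon bond breaks, a hydrogen-nitrogen bond breaks, a carbon-nitrogen single bond becomes a double bond and a carbon-oxygen double bond becomes a single bond; the members are steps that start from one molecule, all from a public data set and recomputed here. Of a structure only the changing bonds, and which of them have an atom in common, decide on membership; 10 non-hydrogen atoms is the largest member's size.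

What is the starting molecule? It is a three-membered carbon ring, and each ring carbon carries one substituent: C4 bears a methyl group, C8 bears the amino group whose nitrogen is N3, and the third ring carbon, which has no label, bears the carboxylic acid group with C9 at its centre. C9 holds the carbonyl oxygen O6 and a hydroxyl group. Where does H3 start? It is one of the two hydrogens on N3.

Now take the changes. C8-C4 breaks and C4-C9 forms. N3-H3 breaks and O6-H3 forms. C8-N3 rises to a double bond, and C9-O6 drops to a single bond. At the saddle point the reacting atoms form a ring of six atoms: C8, C4, C9, O6, H3 and N3.

What is new in the product? A new three-membered ring of C4, C9 and the unlabelled carbon. C9 now bears two hydroxyl groups, and C8 stands outside the ring, doubly bonded to N3, which keeps one hydrogen.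

Barriers from the minimum at the reactant end of the path, in electronic energy, in the gas phase, on geometries optimised at B3LYP-D3(BJ)/def2-SVP. 55.6 kcal/mol at B3LYP-D3(BJ)/def2-SVP, 61.0 kcal/mol at ωB97M-V/def2-TZVP: this step's barrier moves by +5.4 kcal/mol between the two. Over 60 steps of the class, computed alike, that change has a median of +4.8 kcal/mol; its middle eight tenths run from +2.3 kcal/mol to +8.0 kcal/mol: this step lies inside that span. For a next step computed alike expect the barrier at ωB97M-V/def2-TZVP within 3.2 kcal/mol of its barrier at B3LYP-D3(BJ)/def2-SVP plus the class's median: it held in eight of ten or more of these steps. This step's own barriers, 55.6 kcal/mol at B3LYP-D3(BJ)/def2-SVP and 61.0 kcal/mol at ωB97M-V/def2-TZVP, differ by 5.4 kcal/mol; with the median added the sum reads 60.4 kcal/mol and misses by 0.6 kcal/mol: within the allowance. The 60 steps counted include this step.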